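`[CH2:1]=[CH:9][CH:4]=[CH2:8].Clc1ccccc1[CH:6]=[O:3]`

The carbonyl carbon C6 carries a hydrogen atom and a benzene ring, and the ring position next to the point of attachment bears a chlorine atom. The double bond of C6 runs to O3. C1 and C8 are the two methylene ends of a four-carbon chain, with C9 and C4 between them and with no substituent on any of the four carbons. The reaction as drawn is `[CH2:1]=[CH:9][CH:4]=[CH2:8].Clc1ccccc1[CH:6]=[O:3]>>Clc1ccccc1[C@H:6]1[CH2:1][CH:9]=[CH:4][CH2:8][O:3]1`. As drawn, from left to right, this step is a hetero-Diels-Alder reaction of a diene with a heterodienophile. The drawing demands two new bonds: C1-C6 forms and C8-O3 forms, and a six-membered ring holding one oxygen atom closes. In the product, C9-C4 rises to a double bond, C1-C9 drops to a single bond, C4-C8 drops to a single bond and C6-O3 drops to a single bond.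

The saddle point is exo, and at it the reacting atoms form a ring of six atoms. This saddle point and the minima on both sides were optimised at B3LYP-D3(BJ)/def2-SVP; each other level here is a single point on those geometries. How high is the barrier at the level of the geometries, and what do the other levels give? What reaction energy belongs to each of them?

The level is B3LYP-D3(BJ)/def2-SVP in the gas phase, the energies are given in electronic energy and a barrier is counted from the separated molecules, unless something else is named. The calculation gives a barrier of 19.8 kcal/mol at B3LYP-D3(BJ)/def2-SVP in the gas phase, in electronic energy, above the separated molecules. The first single point yields a barrier of 24.5 kcal/mol at M06-2X/def2-TZVP//B3LYP-D3(BJ)/def2-SVP in the gas phase, in electronic energy, above the separated molecules. The second yields a barrier of 25.3 kcal/mol at ωB97M-V/def2-TZVP//B3LYP-D3(BJ)/def2-SVP in the gas phase, in electronic energy, above the separated molecules. The third arrives at a barrier of 23.7 kcal/mol at ωB97X-D/def2-SVP//B3LYP-D3(BJ)/def2-SVP in the gas phase, in electronic energy, above the separated molecules.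

Now the reaction energies. The step itself comes with a -24.7 kcal/mol reaction energy at B3LYP-D3(BJ)/def2-SVP in the gas phase, in electronic energy, between the separate, relaxed molecules of the two sides. The first single point puts beside it a -26.8 kcal/mol reaction energy at M06-2X/def2-TZVP//B3LYP-D3(BJ)/def2-SVP in the gas phase, in electronic energy, between the separate, relaxed molecules of the two sides. Next stands a -26.5 kcal/mol reaction energy at ωB97M-V/def2-TZVP//B3LYP-D3(BJ)/def2-SVP in the gas phase, in electronic energy, between the separate, relaxed molecules of the two sides. The third single point yields a -30.7 kcal/mol reaction energy at ωB97X-D/def2-SVP//B3LYP-D3(BJ)/def2-SVP in the gas phase, in electronic energy, between the separate, relaxed molecules of the two sides.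

What is the shift of each barrier against the level of the geometries? For the first single point, in electronic energy in the gas phase, the change from B3LYP-D3(BJ)/def2-SVP to M06-2X/def2-TZVP//B3LYP-D3(BJ)/def2-SVP raises the barrier, counted from the separated molecules, by 4.7 kcal/mol. For the second, in electronic energy in the gas phase, the change from B3LYP-D3(BJ)/def2-SVP to ωB97M-V/def2-TZVP//B3LYP-D3(BJ)/def2-SVP raises the barrier, counted from the separated molecules, by 5.5 kcal/mol. For the third, in electronic energy in the gas phase, the change from B3LYP-D3(BJ)/def2-SVP to ωB97X-D/def2-SVP//B3LYP-D3(BJ)/def2-SVP raises the barrier, counted from the separated molecules, by 3.9 kcal/mol.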